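I look at the drawing: `C[N:6]([CH2:1][CH:9]=[CH2:7])[C:2](c1ccccc1F)=[CH2:5]>>C/[N:6]=[C:2](\c1ccccc1F)[CH2:5][CH2:7][CH:9]=[CH2:1]`. N6 carries a methyl group and C1, the methylene end of an allyl unit. C1 is bonded to C9, and C9 is double-bonded to C7. C2 sits next to N6, carries the fluorophenyl ring and is double-bonded to its methylene end, C5. The fluorine stands on the ring carbon next to the one bonded to C2.

As drawn, from left to right, this step is a Claisen-type [3,3]-sigmatropic rearrangement of an allyl vinyl or allyl aryl ether, sulfide or amine.

I commit to the bonds. C5-C7 forms and N6-C1 breaks. C2-N6 rises to a double bond, and so does C1-C9. C5-C2 drops to a single bond, and so does C9-C7. At the transition state, N6, C2, C5, C7, C9 and C1 form a ring of six atoms. In the calculation that ring is a boat.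

How high should this climb be? From the structures, the forecaster expected one concerted shift. It reasoned that the barrier would depend on how well the six atoms could take up the cyclic geometry. It judged that a boat would lie above a chair. It thought that eclipsing along the forming and breaking contacts would cost energy. It argued that the boat would also bring the two allylic ends unfavourably close.

And the energy of the step? The forecaster expected the step to run downhill. It reasoned that the new carbon-nitrogen double bond would be strong. It thought that the new carbon-carbon single bond would be sturdier than the lost nitrogen-carbon bond.

Now I need numbers, and I fix their terms: energies are given in electronic energy at ωB97M-V/def2-TZVP//B3LYP-D3(BJ)/def2-SVP in the gas phase and a barrier is counted from the reactant at its lowest located minimum, unless something else is named. The saddle point stands at a barrier of 43.3 kcal/mol in electronic energy above the reactant at its lowest located minimum at ωB97M-V/def2-TZVP//B3LYP-D3(BJ)/def2-SVP in the gas phase. The blind forecast of 34.0 kcal/mol for the barrier in electronic energy above the reactant at its lowest located minimum at ωB97M-V/def2-TZVP//B3LYP-D3(BJ)/def2-SVP in the gas phase lies 9.3 kcal/mol under the calculated value.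

But which barrier do I mean? I go through the kinds of energy one at a time. Zero-point energy comes in, and I write down a barrier of 41.9 kcal/mol in electronic energy with zero-point energy above the reactant at its lowest located minimum at ωB97M-V/def2-TZVP//B3LYP-D3(BJ)/def2-SVP in the gas phase. Enthalpy comes next, with a barrier of 41.5 kcal/mol in enthalpy above the reactant at its lowest located minimum at ωB97M-V/def2-TZVP//B3LYP-D3(BJ)/def2-SVP in the gas phase.

The free energy of activation is the free-energy gap between the transition state and the reactant, the quantity that enters a rate.

In the harmonic treatment I find a barrier of 43.3 kcal/mol in free energy (harmonic, 1 atm) above the reactant at its lowest located minimum at ωB97M-V/def2-TZVP//B3LYP-D3(BJ)/def2-SVP in the gas phase. The standard state changes to give a barrier of 43.3 kcal/mol in free energy (harmonic, 1 M) above the reactant at its lowest located minimum at ωB97M-V/def2-TZVP//B3LYP-D3(BJ)/def2-SVP in the gas phase. The low modes come next, with a barrier of 42.6 kcal/mol in free energy (low modes after Grimme, 1 atm) above the reactant at its lowest located minimum at ωB97M-V/def2-TZVP//B3LYP-D3(BJ)/def2-SVP in the gas phase. My last entry of this series is a barrier of 42.6 kcal/mol in free energy (low modes after Grimme, 1 M) above the reactant at its lowest located minimum at ωB97M-V/def2-TZVP//B3LYP-D3(BJ)/def2-SVP in the gas phase.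

Where does the count start? The path has its own starting point, and from there the calculation has a barrier of 40.9 kcal/mol in electronic energy above the minimum at the reactant end of the path at ωB97M-V/def2-TZVP//B3LYP-D3(BJ)/def2-SVP in the gas phase.

Where does the step lead? The step ends on a reaction energy of -8.3 kcal/mol in electronic energy between the reactant and the product, each at its lowest located minimum at ωB97M-V/def2-TZVP//B3LYP-D3(BJ)/def2-SVP in the gas phase. On the balance of the whole step, the blind forecast of -17.0 kcal/mol for the reaction energy in electronic energy between the reactant and the product, each at its lowest located minimum at ωB97M-V/def2-TZVP//B3LYP-D3(BJ)/def2-SVP in the gas phase lies 8.7 kcal/mol under the calculated value. I then write a reaction energy of -10.7 kcal/mol in electronic energy between the minima at the two ends of the path at ωB97M-V/def2-TZVP//B3LYP-D3(BJ)/def2-SVP in the gas phase. I also have a reaction energy of -8.9 kcal/mol in electronic energy between the minima at the two ends of the path at B3LYP-D3(BJ)/def2-SVP in the gas phase.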